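Start with the structure as drawn, `C[NH:7][NH:9][CH:5](C)C`. N7 carries a methyl group and the hydrogen H7. Its neighbour N9 carries one hydrogen of its own and is bonded to C5. C5 bears two methyl groups and the hydrogen H5. The two hydrogens that matter thus sit on the two atoms that flank N9.

What must happen to reach the products? The whole change is `C[NH:7][NH:9][CH:5](C)C>>C/[N:7]=[NH+:9]/[C-:5](C)C.[H][H]`. C5-H5 breaks, N7-H7 breaks, and H5-H7 forms, which sets free `[H][H]`. The organic product `C/[N:7]=[NH+:9]/[C-:5](C)C` is drawn with a double bond from N7 to N9, a positive formal charge on N9 and a negative formal charge on C5.

What would one expect from these structures alone? The forecaster reasoned that the two methyl groups on C5 would do nothing to steady the negative charge left there, and it reasoned that the methyl group on N7 would help the other end only mildly. It therefore expected a product lying high above the reactant, so the transition state should come late. The forecaster thought that the bond from nitrogen to hydrogen would be the weaker of the two breaking bonds. It also thought that the lone pair on N9 could push toward N7 as H7 leaves, so N7-H7 was expected to change before C5-H5. The passage was expected to be a single one, with no intermediate on the way. The forecaster judged that losing a hydrogen molecule from saturated bonds would be costly in itself, and it expected the separation of charge in the product to add to the cost.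

Two conventions are needed before the path is followed. For the energies, barriers are counted from the minimum at the reactant end of the path; unless something else is named they are given in electronic energy, in the gas phase, at B3LYP-D3(BJ)/def2-SVP. For the bonds, by bond order is meant the Wiberg bond order in the IAO basis.

Where do the three changing bonds stand at the top of the path? The place to look is the pair H5 and H7 and the two atoms they are leaving: at 45% of the stretch of the path in which the bonds change the electronic energy at B3LYP-D3(BJ)/def2-SVP in the gas phase is 57.0 kcal/mol above the minimum at the reactant end of the path, with H5-H7 at 0.96 Å (bond order 0.54), C5-H5 at 1.73 Å (0.32), N7-H7 at 1.48 Å (0.39). This is also where the saddle point sits, for the transition state lies at 45% of the stretch of the path in which the bonds change.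

How high is that top? The path itself shows a 57.0 kcal/mol barrier in electronic energy above the minimum at the reactant end of the path at B3LYP-D3(BJ)/def2-SVP in the gas phase. A single-point energy on the same geometries yields a 65.2 kcal/mol barrier in electronic energy above the minimum at the reactant end of the path at ωB97M-V/def2-TZVP//B3LYP-D3(BJ)/def2-SVP in the gas phase. As to the height, the blind forecast of 88.0 kcal/mol for the barrier in electronic energy above the minimum at the reactant end of the path at B3LYP-D3(BJ)/def2-SVP in the gas phase was 31.0 kcal/mol too high.

What about the position of the saddle point? The blind forecast that the transition state would be late holds: judged by how far the bond changes have come, the transition state is late.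

Which of the two breaking bonds goes ahead of the other? On the way to the top, C5-H5 is half changed at 34% of the stretch of the path in which the bonds change, and N7-H7 is half changed at 39% of that stretch. The blind forecast that N7-H7 would change before C5-H5 along the path stays open: the calculation does not settle it.

What remains beyond the top? The thing to watch is the hydrogen pair and its remaining contact with C5 and N7: at 77% of the stretch of the path in which the bonds change the electronic energy at B3LYP-D3(BJ)/def2-SVP in the gas phase is 50.8 kcal/mol above the minimum at the reactant end of the path, with H5-H7 at 0.80 Å (bond order 0.84), C5-H5 at 2.09 Å (0.09), N7-H7 at 1.79 Å (0.14).

Does the path pause anywhere between its ends? On its shape, the blind forecast that the path would run in one stage holds: the path has a single stage.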